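Start with what sits on the reacting atoms. One partner is `CC(=O)/[CH:3]=[N+:4](\C)[CH2-:2]`. C3 carries a hydrogen and the acetyl group, which puts a ketone carbonyl right on a reacting carbon. N4, the middle atom, carries a methyl group and the formal positive charge. C2 at the other end is a plain methylene with the formal negative charge and two hydrogens. The other partner is `C[N:6]=[CH2:1]`, with a methyl group on N6 and a plain methylene at C1, and a double bond joining those two atoms. C3 is the one reacting carbon that carries a group beyond hydrogen.

The product is `CC(=O)[C@@H:3]1[N:4](C)[CH2:2][N:6](C)[CH2:1]1`. Its ring has five atoms, three carbons and two nitrogens, and the acetyl group stays on the ring as a side group. Both methyl groups stay on their nitrogens. Reading the drawing, two bonds form, C3-C1 and C2-N6, and C1-N6 and C3-N4 each drop to a single bond. C2 ends up between N4 and N6, and C1 ends up between N6 and C3.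

The step drawn here, read from left to right, is a 1,3-dipolar cycloaddition of an azomethine ylide to an imine. The transition state on this path is endo, with the acetyl carbonyl s-cis to the C3-N4 double bond.

A synthetic chemist wants to know where the top of the climb sits and how high it is, so the numbers need their ground rules. For those numbers, unless the sentence names something else, read every energy as electronic energy at B3LYP-D3(BJ)/def2-SVP in the gas phase and every barrier as measured from the complex of the two partners. Throughout, bond orders are Wiberg bond orders in the IAO basis and charges are IAO charges.

Where does the transition state lie? 38% of the stretch of the path in which the bonds change lies before the transition state. For C3-C1 and C2-N6, at 38% of the stretch of the path in which the bonds change, the electronic energy at B3LYP-D3(BJ)/def2-SVP in the gas phase is 6.3 kcal/mol above the complex of the two partners, with C3-C1 at 2.44 Å (bond order 0.27), C2-N6 at 2.06 Å (0.38).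

How high is the barrier to get over? The calculation gives a 6.3 kcal/mol barrier at B3LYP-D3(BJ)/def2-SVP in the gas phase, in electronic energy, above the complex of the two partners. Beside it stands an 8.4 kcal/mol barrier at ωB97M-V/def2-TZVP//B3LYP-D3(BJ)/def2-SVP in the gas phase, in electronic energy, above the complex of the two partners.

How far has the change in bond order come at the transition state, counted over both forming bonds? The two forming bonds have made 31% of their change in bond order at the transition state, on average: by that measure (under 40% early, over 60% late) it is early; where it lies on the way, in per cent of the stretch, is another measure. The path runs in one stage.

C3-C1 and C2-N6 are the two bonds that close the ring. Then look at both again: at 77% of the stretch of the path in which the bonds change, the electronic energy at B3LYP-D3(BJ)/def2-SVP in the gas phase is 12.7 kcal/mol below the complex of the two partners, with C3-C1 at 2.10 Å (bond order 0.63), C2-N6 at 1.52 Å (0.93).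

The point at 77% of that stretch is not the path's end: its energy stands 19.2 kcal/mol above the minimum at the product end of the path. The step as drawn has a reaction energy of -31.9 kcal/mol at B3LYP-D3(BJ)/def2-SVP in the gas phase, in electronic energy, between the minima at the two ends of the path.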